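Which bonds change in `Fc1ccccc1/[CH:3]=[CH:6]\[CH2:2][SiH3:9]>>Fc1ccccc1[C@@H:3]([CH:6]=[CH2:2])[SiH3:9]`, what sits at the reacting atoms, and how high is the barrier of this step?

The bond Si9-C3 has to be made and the bond Si9-C2 has to be broken. The step drawn here, read from left to right, is a 1,3-silyl shift of an allylsilane.

The reactant `Fc1ccccc1/[CH:3]=[CH:6]\[CH2:2][SiH3:9]` is a neutral open-chain molecule whose three-carbon chain, C2, C6 and C3, ends in a benzene ring on one side and in silicon on the other. C3 and C6 are joined by the double bond, and each bears one hydrogen. That double bond is drawn cis, with the ring on C3 and the carbon C2 on the same side. C2 is a methylene carbon with two hydrogens, and its fourth bond goes to Si9, which bears three hydrogens. The six-membered ring on C3 carries one fluorine atom, on the ring carbon next to the one bonded to C3. The fluorine atom and the three hydrogens on Si9 stand outside the list of changing bonds.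

Four atoms react: Si9, C2, C6 and C3. Si9 parts from C2 and becomes bonded to C3, the carbon that bears the ring. Along the chain, C2-C6 rises to a double bond and C6-C3 drops to a single bond. New in the product `[CH2:2]=[CH:6][C@@H:3]([SiH3:9])c1ccccc1F` are the bond Si9-C3 and a terminal vinyl group, with C2 as its methylene end. C3 now bears four different groups, namely the fluorinated ring, one hydrogen, the silyl group and the vinyl group, and it is drawn as one enantiomer.

Barriers from the reactant at its lowest located minimum, in electronic energy, in the gas phase, on geometries optimised at B3LYP-D3(BJ)/def2-SVP. From B3LYP/def2-SVP to B3LYP-D3(BJ)/def2-SVP this step's barrier goes from 49.4 kcal/mol to 48.3 kcal/mol: by -1.1 kcal/mol. Over 138 steps of the class, computed alike, that change has a median of -1.6 kcal/mol; its middle eight tenths run from -2.6 kcal/mol to -0.4 kcal/mol: this step lies inside that span. Add the class's median to a barrier at B3LYP/def2-SVP: in eight of ten or more of these steps the sum lay within 1.2 kcal/mol of the barrier at B3LYP-D3(BJ)/def2-SVP; on a next step of the class allow for as much. For this step too the sum came within the allowance: 47.8 kcal/mol, 0.5 kcal/mol from its barrier at B3LYP-D3(BJ)/def2-SVP; taken as it is, the barrier at B3LYP/def2-SVP misses that at B3LYP-D3(BJ)/def2-SVP by 1.1 kcal/mol; this step is one of the 138 steps counted.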